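`O=[S@:7](c1ccc(C(F)(F)F)cc1)[O:4][CH2:3][CH:5]=[CH2:2]`

C2-S7 has to be made and C3-O4 has to be broken in `O=[S@:7](c1ccc(C(F)(F)F)cc1)[O:4][CH2:3][CH:5]=[CH2:2]>>O=[S@@:7](c1ccc(C(F)(F)F)cc1)([CH2:2][CH:5]=[CH2:3])=[O:4]`. As drawn, from left to right, this step is a [2,3] rearrangement of an allyl sulfinate to an allyl sulfone. The reactant has S7 at its centre, drawn as a stereocentre with three bonded groups: an unlabelled oxygen held by a double bond, O4 held by a single bond, and a benzene ring that carries a trifluoromethyl group para to sulfur. O4 links S7 to the three-carbon chain. C3 is the methylene carbon on O4, with two hydrogens, and its other neighbour is C5. C5 bears one hydrogen and stands in the middle of the chain. C2 is the terminal methylene carbon, doubly bonded to C5, and in the reactant it has no bond to any atom other than C5 and its two hydrogens. Counting along the chain from S7 gives O4, C3, C5 and C2, and at the saddle point these reacting atoms form a ring of five atoms. Further drawn bond changes go with the ones named at the start: C2-C5 drops to a single bond and C5-C3 rises to a double bond. O4-S7 rises to a double bond as well. The product is a sulfone: S7 now bears two doubly bonded oxygens, the substituted benzene ring and C2, and the chain ends in C3 as a terminal methylene carbon. Counted from the reactant at its lowest located minimum: electronic energies, gas phase, geometries from B3LYP-D3(BJ)/def2-SVP throughout. This step's barrier reads 35.1 kcal/mol at B3LYP-D3(BJ)/def2-SVP and 36.2 kcal/mol at ωB97M-V/def2-TZVP, a move by +1.1 kcal/mol. The class's own record, 38 steps computed alike: a median move of +0.7 kcal/mol, eight of ten from -0.4 kcal/mol to +1.3 kcal/mol: this step lies inside that span. The class's median move, +0.7 kcal/mol, is smaller than the allowance, so it is the allowance that counts; the barrier at ωB97M-V/def2-TZVP of a next step computed alike is estimated by its barrier at B3LYP-D3(BJ)/def2-SVP with the class's median added, give or take 1.1 kcal/mol: in the class itself that held for eight of ten or more of the steps. This step's own barriers, 35.1 kcal/mol at B3LYP-D3(BJ)/def2-SVP and 36.2 kcal/mol at ωB97M-V/def2-TZVP, differ by 1.1 kcal/mol; adding the median gives 35.8 kcal/mol and leaves 0.4 kcal/mol: within the allowance. The 38 steps counted include this step.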